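A: Take `C[Si](C)(C)[C@@H:9]1[C:7](=O)[CH:3]=[C:6]1c1ccncc1`. It is a four-membered ring of C3, C6, C9 and C7. C7 carries the carbonyl oxygen, C6 carries a pyridyl ring, and C9 carries a trimethylsilyl group and one hydrogen. C3 bears a single hydrogen and is doubly bonded to C6.

B: Which bond goes when the ring opens?

A: C7-C9 breaks. C6-C9 rises to a double bond, C7-C3 rises to a double bond, and C3-C6 drops to a single bond. The whole change, with labels, is `C[Si](C)(C)[C@@H:9]1[C:7](=O)[CH:3]=[C:6]1c1ccncc1>>C[Si](C)(C)/[CH:9]=[C:6](/c1ccncc1)[CH:3]=[C:7]=O`, and it leaves a ketene joined to an alkene.

B: Then where is the fork, if both paths change the same bonds?

A: It lies in the arrangement around the C6-C9 double bond. The E-alkene, `C[Si](C)(C)/[CH:9]=[C:6](\[CH:3]=[C:7]=O)c1ccncc1`, has the silyl group trans to the pyridyl ring and cis to C3. The Z-alkene, `C[Si](C)(C)/C=C(/C=C=O)c1ccncc1`, has the silyl group cis to the pyridyl ring.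

B: What would one expect from the structures alone?

A: The forecaster pictured two senses of rotation at C9. Inward rotation toward C3 would lead to the E-alkene, and outward rotation would lead to the Z-alkene. The forecaster reasoned that an empty orbital on silicon would accept electron density from the breaking bond during inward rotation. It also argued that outward rotation would set the silyl group beside the pyridyl ring and force that ring to twist out of conjugation. Inward rotation should meet only the slender linear ketene fragment. The forecaster expected that the E-alkene path would have the lower barrier, and it guessed a size for the gap.

B: How high are the two barriers?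

A: As a convention, what follows is electronic energy at ωB97M-V/def2-TZVP on geometries from B3LYP-D3(BJ)/def2-SVP in the gas phase wherever nothing else is named, with each barrier counted from the reactant at its lowest located minimum. The blind forecast that the E-alkene path would have the lower barrier holds: the barrier in electronic energy above the reactant at its lowest located minimum at ωB97M-V/def2-TZVP//B3LYP-D3(BJ)/def2-SVP in the gas phase on the Z-alkene path, 27.8 kcal/mol, is higher than that on the E-alkene path, 23.9 kcal/mol.

B: And the size of the gap?

A: The blind forecast of 3.0 kcal/mol for the gap by which the E-alkene path would lie below the other, both barriers taken in electronic energy above the reactant at its lowest located minimum at ωB97M-V/def2-TZVP//B3LYP-D3(BJ)/def2-SVP in the gas phase, came out 0.9 kcal/mol too small, which counts as a hit.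

B: State the gap itself for the pair.

A: The barrier in electronic energy above the reactant at its lowest located minimum at ωB97M-V/def2-TZVP//B3LYP-D3(BJ)/def2-SVP in the gas phase of the E-alkene path lies 3.9 kcal/mol below that of the Z-alkene path. The E-alkene path is favoured over the Z-alkene path, of the paths computed.

B: How do the two products compare with the reactant?

A: The reaction energy in electronic energy between the separate, relaxed molecules of the two sides at ωB97M-V/def2-TZVP//B3LYP-D3(BJ)/def2-SVP in the gas phase on the Z-alkene path, 1.2 kcal/mol, and that on the E-alkene path, 1.9 kcal/mol, are about the same.

B: What of the saddle points themselves?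

A: The bond to look at is C7-C9, along with the two carbons at its ends. For that, by bond order is meant the Wiberg bond order in the IAO basis, by charge the IAO charge, at B3LYP-D3(BJ)/def2-SVP. The transition state is central in both paths.

B: And that breaking bond, with its two carbons?

A: The two paths are about the same in the share of its change in bond order that C7-C9 has made, the charge on C7 and the charge on C9, all at the transition state.

B: Does the gap hang on the level of theory?

A: The barrier in electronic energy above the reactant at its lowest located minimum at B3LYP-D3(BJ)/def2-SVP in the gas phase on the Z-alkene path, 24.9 kcal/mol, is higher than that on the E-alkene path, 21.7 kcal/mol.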